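Student: Where on the way from these two molecules to the ring does the transition state lie, and how high does it stand?

Tutor: Let us begin with what the drawing shows. In `C[C:1]#[N+:2][S-:8]`, C1 carries a methyl group and is triply bonded to N2. N2 holds the formal positive charge and is joined to S8, which holds the formal negative charge. In `CO[C@@H](C)[CH:5]=[O:4]`, C5 is the carbon of the carbonyl group, doubly bonded to O4. C5 carries a hydrogen, and its neighbouring carbon carries a methoxy group, a methyl group and a hydrogen. That neighbouring carbon is a stereocentre, and it is drawn with the same bonds on both sides of the arrow. The reaction as drawn is `C[C:1]#[N+:2][S-:8].CO[C@@H](C)[CH:5]=[O:4]>>CO[C@@H](C)[C@H:5]1[S:8][N:2]=[C:1](C)[O:4]1`.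

Now read the right-hand side slowly. The product `CO[C@@H](C)[C@@H:5]1[O:4][C:1](C)=[N:2][S:8]1` holds a five-membered ring. Walking round it by the labels, you pass C5, S8, N2, C1 and O4, and then come back to C5. Two new bonds form, C1-O4 and S8-C5. O4-C5 drops to a single bond. C1-N2, drawn triple on the left, is drawn double on the right. The formal charges on N2 and S8 are gone from the drawing. C5 now has four different neighbours: its hydrogen, S8, O4 and the carbon with the methoxy group. C1 keeps its methyl group.

As drawn, from left to right, this step is a 1,3-dipolar cycloaddition of a nitrile sulfide to a carbonyl group.

Two conventions will help you read what comes next. Unless something else is named, an energy here is an electronic energy at B3LYP-D3(BJ)/def2-SVP in the gas phase, and a barrier is counted from the complex of the two partners. The bond orders are of Wiberg's kind, in the IAO basis and the charges are IAO charges.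

Keep your eye on the atom pairs C1-O4 and S8-C5. In the calculation, at 26% of the stretch of the path in which the bonds change the electronic energy at B3LYP-D3(BJ)/def2-SVP in the gas phase is 3.6 kcal/mol above the complex of the two partners, with C1-O4 at 2.43 Å (bond order 0.05), S8-C5 at 2.77 Å (0.15).

Where does the transition state lie? The transition state lies at 56% of the stretch of the path in which the bonds change.

How high does it stand? The calculation gives a barrier of 8.7 kcal/mol in electronic energy above the complex of the two partners at B3LYP-D3(BJ)/def2-SVP in the gas phase. Beside it stands a barrier of 9.3 kcal/mol in electronic energy above the complex of the two partners at ωB97M-V/def2-TZVP//B3LYP-D3(BJ)/def2-SVP in the gas phase.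

Is this transition state early or late? Judged by how far the bond changes have come at the transition state, 34% on average (under 40% early, over 60% late), the transition state is early; the per cent of the stretch says where it lies on the way, which is another measure. The path has a single stage.

Take C1-O4 and S8-C5 again, this time beyond the transition state. Along the computed path, at 100% of the stretch of the path in which the bonds change the electronic energy at B3LYP-D3(BJ)/def2-SVP in the gas phase is 20.3 kcal/mol below the complex of the two partners, with C1-O4 at 1.39 Å (bond order 1.00), S8-C5 at 2.07 Å (0.86).

The point at 100% of that stretch is not the path's end: its energy stands 6.0 kcal/mol above the minimum at the product end of the path. For the path as a whole there is a reaction energy in electronic energy between the minima at the two ends of the path at B3LYP-D3(BJ)/def2-SVP in the gas phase that comes to -26.3 kcal/mol. This step's reaction energy is better taken from ωB97M-V/def2-TZVP, which on the same geometries gives -34.9 kcal/mol.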